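Student: How does this methyl ether lose a hydrogen molecule, and where along the way does the energy go?

Start with the drawing. The reactant is `OC[C@H](O)[CH2:1]O[CH3:5]`. One ether oxygen joins two carbons, C1 and C5. C5 is a methyl carbon, and H5 is one of its hydrogens. C1 is a methylene carbon that carries H1, and its other carbon neighbour bears a hydroxyl group and a hydroxymethyl group. In the products, `OC[C@H](O)[CH:1]=[O+][CH2-:5]` and `[H][H]`, the oxygen is drawn with a formal positive charge and a double bond to C1, and C5 is drawn with a formal negative charge. Three bonds change. C5-H5 breaks, C1-H1 breaks, and H5-H1 forms.

A forecaster who saw only these structures reasoned as follows. The forecaster argued that nothing in the reactant helps the elimination and that the charge-separated product gets no stabilising payoff. It reasoned that the step should therefore cost a great deal of energy, and it expected a transition state close to the product. The forecaster pictured H1 leaving like a hydride, with the oxygen and the neighbouring carbon expected to support positive character at C1. The forecaster thought that H5 would leave like a proton from a methyl group that offers the emerging negative charge nothing. It expected C1-H1 to stretch ahead of the making of H5-H1, because only that departure was thought to have any assistance. The path should then, in the forecaster's view, show two recognisable stages through one saddle point.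

Now follow the path itself. Two conventions are needed. For energies, unless something else is named, an energy here is an electronic energy at B3LYP-D3(BJ)/def2-SVP in the gas phase, and a barrier is counted from the minimum at the reactant end of the path. For the bonds, bond orders are Wiberg bond orders in the IAO basis.

Look at the two hydrogens and their carbons near the reactant end: at 9% of the stretch of the path in which the bonds change the electronic energy at B3LYP-D3(BJ)/def2-SVP in the gas phase is 37.4 kcal/mol above the minimum at the reactant end of the path, with H5-H1 at 1.47 Å (bond order 0.08), C5-H5 at 1.25 Å (0.87), C1-H1 at 1.37 Å (0.83).

Next, watch the same three distances near the product end, where at 96% of that stretch the energy is 79.2 kcal/mol, with H5-H1 at 0.80 Å (bond order 0.87), C5-H5 at 2.12 Å (0.11), C1-H1 at 2.20 Å (0.10).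

Where does the top lie between these two points? In the calculation, the transition state comes at 75% of the stretch of the path in which the bonds change. On position, the blind forecast that the transition state would be late holds: judged by how far the bond changes have come, the transition state is late.

How do the three bonds share the work? For the methyl side, along the path C5-H5 and H5-H1 change together. The blind forecast that C1-H1 would change before H5-H1 along the path has the numbers leaning its way: the bond orders put C1-H1 slightly ahead, though not by enough on every measure for a firm call. As to the form of the path, the forecast that the path would run in two stages does not hold: the path has a single stage.

How high is the top? The path's own level yields a barrier of 79.6 kcal/mol in electronic energy above the minimum at the reactant end of the path at B3LYP-D3(BJ)/def2-SVP in the gas phase. A single-point energy on the same geometries puts beside it a barrier of 87.8 kcal/mol in electronic energy above the minimum at the reactant end of the path at ωB97M-V/def2-TZVP//B3LYP-D3(BJ)/def2-SVP in the gas phase. For the height, the blind forecast of 108.0 kcal/mol for the barrier in electronic energy above the minimum at the reactant end of the path at B3LYP-D3(BJ)/def2-SVP in the gas phase was 28.4 kcal/mol too high.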